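`FC(F)[C@@:5]12O[C@@H:2]([CH:3]=[CH:9]1)[C:6](C(F)(F)F)=[C:1]2C(F)(F)F>>FC(F)[c:5]1o[cH:2][c:6](C(F)(F)F)[c:1]1C(F)(F)F.[CH:9]#[CH:3]`

`FC(F)(F)[C:6]1=[C:1](C(F)(F)F)[C@@:5]2(c3cccc(Cl)c3)O[C@@H:2]1[CH:3]=[CH:9]2>>FC(F)(F)[c:6]1[c:1](C(F)(F)F)[c:5](-c2cccc(Cl)c2)o[cH:2]1.[CH:9]#[CH:3]`

The two reactions shown share their class: either one, taken from left to right as drawn, is a retro-Diels-Alder loss of an alkyne from a 7-oxanorbornadiene to a furan.

The difluoromethyl member and the 3-chlorophenyl member have the same reacting atoms and the same bond changes. On the left-hand side of each stands one bicyclic molecule: a six-membered carbon ring of C5, C1, C6, C2, C3 and C9, with an oxygen atom bridging C5 and C2. The ring has double bonds at C1-C6 and C3-C9, and C1 and C6 each carry a trifluoromethyl group. On the right-hand side of each stand two molecules: a furan, whose five-membered ring consists of the oxygen atom, C5, C1, C6 and C2, and ethyne, made up of C3 and C9. Two bonds are gone: C5-C9 breaks and C2-C3 breaks. C5-C1 rises to a double bond. C6-C2 rises to a double bond. C1-C6 drops to a single bond. C3-C9 rises to a triple bond. The one group that is changed is the group on C5: difluoromethyl in the difluoromethyl member, 3-chlorophenyl in the 3-chlorophenyl member. On the left-hand side it sits on an atom whose bonds change, C5, which also carries the oxygen atom, C1 and C9. On the right-hand side it sits on the same atom, now a furan carbon joined to the oxygen atom and C1. In the 3-chlorophenyl member, the chlorine atom is further off, on the meta carbon of the ring attached to C5.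

Neither the level nor the medium changes: each number is a reaction energy at B3LYP-D3(BJ)/def2-SVP in the gas phase; reactants and products keep the structures optimised at B3LYP-D3(BJ)/def2-SVP, where their harmonic frequencies are computed as well; for both members the reaction energy is taken between the separate, relaxed molecules of the two sides, right-hand side less left-hand side; reaction energies are ranked with their signs, the more negative being the lower, and not ranked at 1.0 kcal/mol or less apart; in the free energies the temperature is 298.15 K and each molecule is an ideal gas at 1 atm; where one molecule becomes two, vibration is traded for the free motion of a further molecule, and the entropy so gained puts the reaction energy in free energy below the electronic one. In electronic energy, 18.1 kcal/mol is computed as the reaction energy of the difluoromethyl member, 12.1 kcal/mol as that of the 3-chlorophenyl member; the two differ by 6.0 kcal/mol, with the 3-chlorophenyl member the lower. The difluoromethyl member has a reaction energy of 2.8 kcal/mol in free energy, the 3-chlorophenyl member one of -2.0 kcal/mol; the 3-chlorophenyl member's reaction energy is the lower of the two, by 4.8 kcal/mol. The difference, the 3-chlorophenyl member's reaction energy less the difluoromethyl member's, is what a formal exchange would cost or give: the 3-chlorophenyl member's reaction forwards together with the difluoromethyl member's backwards. The difluoromethyl member's reaction energy shifts by -15.3 kcal/mol between electronic energy and free energy; the 3-chlorophenyl member's shifts by -14.1 kcal/mol; that takes the difference from -6.0 kcal/mol to -4.8 kcal/mol: a change of 1.2 kcal/mol. The count for this class covers 202 pairs built from 157 reactions: signs aside, the median is 15.3 kcal/mol for a reaction energy's shift and 0.3 kcal/mol for a difference's change, and 1.3 kcal/mol bounds the change in eight pairs out of ten; a lower member can be named in electronic energy in 108 pairs: in free energy the same member is lower in 94, the other in none, and the call is too close in 14; this pair was itself counted. If the pair is a new one of this class, the difference in electronic energy serves as the estimate in free energy, to within 1.3 kcal/mol eight times out of ten; the lower member stays the lower in 94 of 108 pairs that can be ranked; the 0.3 kcal/mol of a difference compares with 15.3 kcal/mol for a reaction energy on its own: at least double; agreement between the two settings is counted; the accuracy of the harmonic treatment is a separate matter. The rule, applied to this pair, misses by 1.2 kcal/mol, within the 1.3 kcal/mol allowed; the 3-chlorophenyl member stays the lower member, in electronic energy and in free energy.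

How often such an estimate holds was counted on some computed cases of the class; for further cases it may hold less often.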